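`C1CC(N([C@H]2[C@@H:1](C(C)(Oc3c2cc(C#N)cc3)C)O)C1)=S.O=C1c2c(cccc2)C([N:6]1[O:5])=O`

The bonds C1-H1 and H1-O5 are the ones at stake in this reaction: `C1CC(N([C@H]2[C@@H:1](C(C)(Oc3c2cc(C#N)cc3)C)O)C1)=S.O=C1c2c(cccc2)C([N:6]1[O:5])=O>>C1(=S)N([C@H]2[C:1](C(Oc3c2cc(cc3)C#N)(C)C)O)CCC1.O=C1[N:6]([OH:5])C(=O)c2ccccc12`. On the left H1 is bonded to C1, on the right to O5: C1-H1 breaks and H1-O5 forms.

This is a hydrogen atom transfer to the phthalimide N-oxyl radical.

What stands on the reacting atoms? C1 carries a hydroxyl group and belongs to a six-membered ring that holds one oxygen atom. One neighbour of C1 is the ring carbon with two methyl groups. The other is the ring carbon that bears the nitrogen of a five-membered ring with a carbon-sulfur double bond. The six-membered ring is fused to a benzene ring with a cyano group. On the other partner, O5 is the radical centre, bonded to N6, and N6 stands between two carbonyl groups in the five-membered ring of the phthalimide oxyl.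

How long are the two bonds at the saddle point? In the reactant, H1 is bonded to C1, with C1-H1 at 1.09 Å at the reactant end. In the product, the former H1 is bonded to O5, with H1-O5 of length 0.98 Å at the end of the path. The transition state has 1.24 Å for H1-O5 and 1.34 Å for C1-H1 at the transition state.

What of N6-O5, the neighbour of the forming bond? The calculation gives an N6-O5 length of 1.25 Å at the reactant end of the path, an N6-O5 distance of 1.33 Å at the saddle point and an N6-O5 distance of 1.36 Å at the product end of the path.

Now the energies: values are gas-phase free energy (Grimme's treatment of low modes, 298 K, 1 atm), counted from the partners' complex. Behind the coordinates and energies stands a neural network potential named OrbMol v2. The potential was fitted to ωB97M-V/def2-TZVPD. The electronic energies were corrected by a small network taught on related steps at the potential's target DFT level.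

How high is the climb to the transition state? This step has a 19.1 kcal/mol barrier. One conformer and arrangement of the partners was followed, and a lower one is not ruled out.

And where do the products lie? The computation returns a 12.2 kcal/mol reaction energy, from one end of the path to the other, with the products still together as one complex. The thermal terms were taken from the potential without the correction.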